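`CS[C:5](=[S:1])[O:8][C@@H:4](C(C)(C)C)[CH3:2]>>CS[C:5]([SH:1])=[O:8].CC(C)(C)[CH:4]=[CH2:2]`

`CS[C:5](=[S:1])[O:8][C@@H:4](C(F)(F)F)[CH3:2]>>CS[C:5]([SH:1])=[O:8].FC(F)(F)[CH:4]=[CH2:2]`

Taken from left to right as drawn, the one reaction is a Chugaev elimination and so is the other.

One group is swapped between the two, and it stands on C4: a tert-butyl group in the tert-butyl member, a trifluoromethyl group in the trifluoromethyl member. On the left-hand side, each member is one molecule. C4 carries a hydrogen, the swapped group, C2 and O8; C2 is a methyl carbon that includes H2. O8 is bonded to C5, and C5 also carries S1 and a methylthio group. On the right-hand side, each member has two molecules. One is the same for both members: C5 with its methylthio group, O8 and S1, with the former H2 now on S1. The other is an alkene made of C2 and C4, and it still has the swapped group on C4. For both members alike, H2-S1 is the new bond, while H2-C2 breaks and C4-O8 breaks. C2-C4 rises to a double bond, O8-C5 rises to a double bond, and C5-S1 drops to a single bond. The swapped group sits directly on C4 on both sides, an atom whose bonds change.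

One definition serves both members: right-hand side less left-hand side, taken between the separate, relaxed molecules of the two sides; the reaction energies compared are electronic ones, from the single level B3LYP-D3(BJ)/def2-SVP; two reaction energies within 1.0 kcal/mol of each other are too close to call; otherwise the more negative one is named as the lower; reactants and products keep their gas-phase structures, and the solvent model is applied to these in a single-point calculation.

In the gas phase, 14.6 kcal/mol is computed as the reaction energy of the tert-butyl member, 17.1 kcal/mol as that of the trifluoromethyl member: the tert-butyl member is lower in reaction energy by 2.5 kcal/mol.

For the reaction energy in a conductor-like polarizable continuum model of acetonitrile the calculation returns 14.6 kcal/mol for the tert-butyl member and 15.2 kcal/mol for the trifluoromethyl member: a difference of 0.6 kcal/mol, too close to call.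

The difference, the trifluoromethyl member's reaction energy less the tert-butyl member's, is what a formal exchange would cost or give: the trifluoromethyl member's reaction forwards together with the tert-butyl member's backwards.

As the medium changes, the tert-butyl member's reaction energy shifts by 0.0 kcal/mol, the trifluoromethyl member's by -1.9 kcal/mol; with its sign, the difference is +2.5 kcal/mol before and +0.6 kcal/mol after the change, 1.9 kcal/mol apart.

For this class the count runs over 75 pairs, which draw on 92 reactions: 0.5 kcal/mol is the median size of a difference's change, 0.9 kcal/mol that of a reaction energy's shift; in eight pairs out of ten the change is 1.0 kcal/mol or less; a lower member is named in the gas phase in 61 pairs; in the conductor-like model of acetonitrile that member stays lower in 57, gives way in none, and the call is too close in 4; this pair is part of that count.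

On a further pair from this class, take the difference in the conductor-like model of acetonitrile to be its value in the gas phase: within 1.0 kcal/mol of that value eight times out of ten; the lower member stays the lower in 57 of 61 pairs that can be ranked; single reaction energies are shifted more, but less than twice as much: 0.9 kcal/mol against 0.5 kcal/mol in the median; agreement between the two settings is counted; the accuracy of the continuum model is a separate matter.

This pair's own difference changes by 1.9 kcal/mol between the two settings, outside the rule's 1.0 kcal/mol; in the gas phase the lower reaction energy belongs to the tert-butyl member; in the conductor-like model of acetonitrile the call is too close.

How often such an estimate holds was counted on some computed cases of the class; for further cases it may hold less often.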